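`N[C:1](=O)[CH2:4]/[N:8]=[N:9]/O`

The ring of four reacting atoms at the saddle point, C1, C4, N8 and N9, belongs to this reaction: `N[C:1](=O)[CH2:4]/[N:8]=[N:9]/O>>N[C:1](=O)[N:9](O)[N:8]=[CH2:4]`. A class here gathers steps in which the same bonds change; in this step a carbon-nitrogen bond forms, a carbon-carbon bond breaks, a carbon-nitrogen single bond becomes a double bond and a nitrogen-nitrogen double bond becomes a single bond; its fellow members are steps that start from one molecule, from a public data set, recomputed here. For the class it counts which bonds change and which of them share an atom, nothing else in the molecule; no member has more than 10 non-hydrogen atoms. The reactant is an open chain with a primary amide at one end and a hydroxyl group at the other. Its carbonyl carbon C1 bears the amino group and the carbonyl oxygen, and its third bond runs to the methylene carbon C4. C4 carries two hydrogens and is singly bonded to N8. N8 has no substituent beyond its two neighbours: it is double-bonded to N9, and across that double bond C4 and the hydroxyl group on N9 are drawn trans. In this step C1 changes its point of attachment: C4-C1 breaks and C1-N9 forms. C4-N8 rises to a double bond and N9-N8 drops to a single bond. The product is an open-chain isomer of the reactant, in which N9 now bears the amide carbon C1, the hydroxyl group and N8, and C4 is a methylene end on N8. In this class one molecule passes through the saddle point; its barriers here are measured from the minimum at the reactant end of the path, at B3LYP-D3(BJ)/def2-SVP, on that level's own geometries and harmonic frequencies, the gas ideal at 1 atm, 298.15 K. To reach a free energy of activation the electronic barrier is corrected for zero-point energy, for thermal enthalpy and, through minus the temperature times its change, for entropy. -2.5 kcal/mol: that is the correction of this step, whose barrier is 74.6 kcal/mol in electronic energy and 72.1 kcal/mol in free energy. The class is counted over 31 steps: their median correction is -1.6 kcal/mol, and four in five of them fall between -2.7 kcal/mol and -0.6 kcal/mol; the step told here lies inside that range. A margin of 1.1 kcal/mol around the electronic barrier less 1.6 kcal/mol took in at least four in five of these steps: keep it for a further step. Here: 73.0 kcal/mol with the median correction, 72.1 kcal/mol by the calculation: 0.9 kcal/mol apart, inside the margin.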